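In the reactant `CC(C)C[C:1](=O)[C:2]1(C)[CH:8]=[CH:4][CH:6]=[CH:3]1`, the ring carbon C2 bears a methyl group and an acyl group and carries no hydrogen. The neighbours of C2 in the ring are C8 and C3, and each of these bears one hydrogen. The reaction as drawn is `CC(C)C[C:1](=O)[C@:2]1(C)[CH:8]=[CH:4][CH:6]=[CH:3]1>>CC(C)C[C:1](=O)[C@H:8]1[C:2](C)=[CH:3][CH:6]=[CH:4]1`. As drawn, from left to right, this step is a [1,5]-sigmatropic shift of an acyl group around a cyclopentadiene ring. The reactant is a ketone: its carbonyl carbon, C1, carries the oxygen and an isobutyl chain and is joined to the ring at C2. The ring has five carbon atoms, and C2 is its one saturated atom. The other four ring atoms form the diene, with double bonds C8-C4 and C6-C3 linked by the single bond C4-C6, so that C8 and C3 are the two diene ends next to C2. The acyl unit stays whole in this step: C1 keeps its oxygen and its isobutyl chain. The bond C1-C2 breaks, and a new bond C1-C8 forms to the adjacent ring carbon. The ring stays closed, and its double bonds change places. C2-C3 rises to a double bond, and C4-C6 rises to a double bond. C8-C4 drops to a single bond, and C6-C3 drops to a single bond. In the product `C[C:2]1=[CH:3][CH:6]=[CH:4][C@H:8]1[C:1](=O)CC(C)C`, the saturated ring atom is C8, which bears the acyl group and its hydrogen alongside its ring bonds to C2 and C4. The methyl group now stands on C2, an end of the new diene.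

The geometries come from B3LYP-D3(BJ)/def2-SVP; the barriers, electronic energies in the gas phase, count from the reactant at its lowest located minimum. 18.9 kcal/mol at B3LYP/def2-SVP, 19.0 kcal/mol at B3LYP-D3(BJ)/def2-SVP: this step's barrier moves by +0.1 kcal/mol between the two. Of its class 60 steps are computed alike: for them that move has a median of +0.3 kcal/mol, and eight of ten lie between -0.4 kcal/mol and +1.2 kcal/mol: this step lies inside that span. A small median move, +0.3 kcal/mol: on a next step of this class computed alike allow for 0.9 kcal/mol around the barrier at B3LYP/def2-SVP with the median added: so near the sum came to the barrier at B3LYP-D3(BJ)/def2-SVP in eight of ten or more of these steps. For this step the sum is 19.2 kcal/mol and the barrier at B3LYP-D3(BJ)/def2-SVP 19.0 kcal/mol: 0.2 kcal/mol apart, within the allowance.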